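Two hydroxymethyl groups sit on one ring carbon of the epoxide `OCC1(CO)[CH2:4][O:5]1`, and that carbon bears no hydrogen. The neighbouring ring carbon, C4, is a methylene: it carries H4a and H4b and is bonded to the ring oxygen O5 and to the substituted carbon. The epoxide ring has three atoms. The step as drawn is `OCC1(CO)[O:5][CH2:4]1>>[H][H].OCC1(CO)[O+:5]=[C-:4]1`. What is called its class here: steps of two public data sets, computed anew, whose bonds form, break and change in order between the same elements and in the same pattern as this one's.

One molecule goes in and two come out. All the bonds that break or change in order lie at C4: its two hydrogens and its bond to O5. The substituted ring carbon carries no label, and each hydroxymethyl group keeps its carbon, its two hydrogens and its hydroxyl as drawn. C4-H4a breaks and C4-H4b breaks, so both hydrogens leave the same carbon. H4a-H4b forms, and these two atoms go off as a hydrogen molecule, `[H][H]`. C4-O5 rises to a double bond. That makes one bond formed, two broken and one raised in order. At the saddle point three of the four named atoms form a ring, and a bond that changes lies outside it. The reactant has no formal charges. The other product, `OCC1(CO)[C-:4]=[O+:5]1`, has a carbon-oxygen double bond inside its ring: C4 now bears no hydrogen and a formal negative charge, and O5 bears a formal positive charge, so the molecule stays neutral overall.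

Geometries from B3LYP-D3(BJ)/def2-SVP; on them electronic energies in the gas phase, barriers from the minimum at the reactant end of the path. 99.3 kcal/mol at M06-2X/def2-TZVP, 96.5 kcal/mol at ωB97M-V/def2-TZVP: this step's barrier moves by -2.8 kcal/mol between the two. For that change the class's median is -2.8 kcal/mol over 75 steps computed alike; eight of ten lie between -3.0 kcal/mol and -2.5 kcal/mol; this step lies inside that span. For a next step of this class computed alike: add the class's median to the barrier at M06-2X/def2-TZVP and allow for 0.3 kcal/mol: in eight of ten or more of these steps the sum lay that near the barrier at ωB97M-V/def2-TZVP. For this step too the sum came within the allowance: 96.5 kcal/mol, 0.0 kcal/mol from its barrier at ωB97M-V/def2-TZVP; taken as it is, the barrier at M06-2X/def2-TZVP misses that at ωB97M-V/def2-TZVP by 2.8 kcal/mol; this step is one of the 75 steps counted.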